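`C[O-:2].[CH3:1][Br:7]`

Two bonds change in this step: O2-C1 forms and C1-Br7 breaks. The drawn structures show that much. The methoxide `C[O-:2]` carries its negative charge on O2, the methyl carbon C1 of `CBr` holds the bromine, and the products are the ether `COC` and the bromide `[Br-]`. The formal charge passes from oxygen to bromine.

How high is the saddle point between them? A sceptic cannot take a number before knowing what kind of number it is. What energy is meant, from which calculation, in which surroundings, and above what? The convention comes first: unless something else is named, an energy here is an electronic energy at ωB97M-V/def2-TZVP on geometries from B3LYP-D3(BJ)/ma-def2-SVP (with p functions on hydrogen) in a conductor-like polarizable continuum model of acetonitrile, and a barrier is counted from the separated molecules; the geometries were optimised in that medium too.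

With that fixed, the calculation gives a barrier of 3.3 kcal/mol in electronic energy above the separated molecules at ωB97M-V/def2-TZVP//B3LYP-D3(BJ)/ma-def2-SVP (with p functions on hydrogen) in a conductor-like polarizable continuum model of acetonitrile.

Is that the only way to count? Two molecules take part here, an anion and a neutral one. What does the count come to when it begins where the two already lie side by side? The same saddle point then shows a barrier of 5.2 kcal/mol in electronic energy above the complex of the two partners at ωB97M-V/def2-TZVP//B3LYP-D3(BJ)/ma-def2-SVP (with p functions on hydrogen) in a conductor-like polarizable continuum model of acetonitrile.

How far apart do the two zeros lie where the geometries themselves were optimised? There, counted from the complex of the two partners the barrier in electronic energy at B3LYP-D3(BJ)/ma-def2-SVP (with p functions on hydrogen) in a conductor-like polarizable continuum model of acetonitrile is 1.5 kcal/mol higher than counted from the separated molecules. One caution: in a basis of this size each partner borrows the other's basis functions once the two are close, which lowers the complex and the transition state by a few kcal/mol against the separated molecules (basis-set superposition).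

One question remains. What does the same set of structures yield when only the method for the energy is exchanged? Side by side, with the saddle point and the minima on both sides kept as optimised at B3LYP-D3(BJ)/ma-def2-SVP (with p functions on hydrogen), the barrier in electronic energy above the separated molecules in a conductor-like polarizable continuum model of acetonitrile comes to 2.7 kcal/mol at B3LYP-D3(BJ)/ma-def2-SVP (with p functions on hydrogen), 0.0 kcal/mol at B3LYP-D3(BJ)/def2-TZVP, 1.6 kcal/mol at PBE0-D3(BJ)/def2-TZVP, 4.1 kcal/mol at ωB97X-D/def2-TZVP and 3.3 kcal/mol at ωB97M-V/def2-TZVP.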